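`COC(OC)[N+:7](=[CH2:2])[B-:9](F)(F)[CH2:5]/[CH:6]=[CH:3]/C`

What happens to this rearrangement when the cyclopropyl group on N7 is replaced by a dimethoxymethyl group?

The bonds that have to be made and broken are the place to begin, and `COC(OC)[N+:7](=[CH2:2])[B-:9](F)(F)[CH2:5]/[CH:6]=[CH:3]/C>>COC(OC)[N:7]([CH2:2][C@H:3](C)[CH:6]=[CH2:5])[B:9](F)F` draws them for the dimethoxymethyl member: C3-C2 forms and C5-B9 breaks. In the same step, N7-C2 drops to a single bond, C6-C5 rises to a double bond and C3-C6 drops to a single bond. Boron keeps its two fluorine atoms and its bond to N7. In each member, C2, C3, C6, C5, B9 and N7 form a ring of six atoms at the transition state, a boat.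

Now put the two reactants next to each other: `[CH2:2]=[N+:7](C1CC1)[B-:9](F)(F)[CH2:5]/[CH:6]=[CH:3]/C` and `[CH2:2]=[N+:7](C(OC)OC)[B-:9](F)(F)[CH2:5]/[CH:6]=[CH:3]/C`. Both have the butenyl chain on boron, the two fluorine atoms and the methylene end at C2. The one change is the group on N7. N7 is bonded to C2, which gains a bond, and to B9, which loses one, and the group stands next to both atoms.

What does this change do to the barrier? And what becomes of each bond at the saddle point?

Energies come first: the level is ωB97M-V/def2-TZVP//B3LYP-D3(BJ)/def2-SVP in the gas phase, the energies are given in electronic energy and a barrier is counted from the reactant at its lowest located minimum, unless something else is named. With that convention in place, from the cyclopropyl member to the dimethoxymethyl member the barrier in electronic energy above the reactant at its lowest located minimum at ωB97M-V/def2-TZVP//B3LYP-D3(BJ)/def2-SVP in the gas phase goes down by 2.4 kcal/mol, from 15.4 kcal/mol to 13.0 kcal/mol.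

Now the transition states, and a word on terms: by bond order is meant the Wiberg bond order in the IAO basis, by charge the IAO charge, at B3LYP-D3(BJ)/def2-SVP. Start at B9, beside the group on N7. How far has C5-B9 gone? In the calculation, the share of its change in bond order that C5-B9 has made at the transition state of the cyclopropyl member, 42%, is larger than that at the transition state of the dimethoxymethyl member, 33%.

Next comes the new bond, C3-C2, along with the charges on three of the reacting atoms. For these, the two members are about the same in the share of its change in bond order that C3-C2 has made, the charge on C3, the charge on C5 and the charge on B9, all at the transition state.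

C2 also stands beside N7. What charge does it carry at the saddle point? Here, the charge on C2 at the transition state of the dimethoxymethyl member, -0.09 e, is more positive than that at the transition state of the cyclopropyl member, -0.12 e.

Where does the step end for each member? At the product end, the reaction energy in electronic energy between the reactant and the product, each at its lowest located minimum at ωB97M-V/def2-TZVP//B3LYP-D3(BJ)/def2-SVP in the gas phase for the dimethoxymethyl member, -28.7 kcal/mol, is lower than that for the cyclopropyl member, -27.4 kcal/mol.

How far does the effect on the barrier hang on the level? Set beside the first comparison, the barrier in electronic energy above the reactant at its lowest located minimum at B3LYP-D3(BJ)/def2-SVP in the gas phase for the cyclopropyl member, 11.8 kcal/mol, is higher than that for the dimethoxymethyl member, 8.7 kcal/mol.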